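Which number is "the barrier" of a step, when one saddle point can carry several values?

Let us take a real case and start with the drawing: `CC1(C(=O)C(F)(F)F)CC[C:3](=[O+:8][O-:6])CC1>>CC1(C(=O)C(F)(F)F)CC[C:3]2(CC1)[O:8][O:6]2`. The molecule has a six-membered carbon ring. One ring carbon bears a methyl group and a trifluoroacetyl group. The carbon opposite it in the ring is C3, flanked by two ring methylene groups, and C3 carries O8 by a double bond. O8 has a positive formal charge and is joined to O6, which has a negative one. Neither the methyl group nor the trifluoroacetyl group sits on a reacting atom.

The step drawn here, read from left to right, is a closure of a carbonyl oxide to a dioxirane. C3-O6 forms, and C3-O8 drops to a single bond. The product carries a three-membered ring of one carbon and two oxygens.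

Two questions are open now. How high is the saddle point between these two structures? And how far does that height depend on the level used, with the geometries kept as they are?

To answer, a number needs its terms: the level is ωB97M-V/def2-TZVP//B3LYP-D3(BJ)/def2-SVP in the gas phase, the energies are given in electronic energy and a barrier is counted from the reactant at its lowest located minimum, unless something else is named. For this saddle point the calculation gives a barrier of 22.2 kcal/mol at ωB97M-V/def2-TZVP//B3LYP-D3(BJ)/def2-SVP in the gas phase, in electronic energy, above the reactant at its lowest located minimum.

Now hold the geometries fixed and vary the level: the barrier in electronic energy above the reactant at its lowest located minimum in the gas phase, always with the saddle point and the minima on both sides as optimised at B3LYP-D3(BJ)/def2-SVP, comes to 25.7 kcal/mol at B3LYP-D3(BJ)/def2-SVP, 26.5 kcal/mol at ωB97X-D/def2-SVP, 24.4 kcal/mol at ωB97X-D/def2-TZVP and 22.2 kcal/mol at ωB97M-V/def2-TZVP. Each value belongs to the same saddle point.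

A shift against the level of the geometries is a second way to state this. For the first comparison, set against B3LYP-D3(BJ)/def2-SVP, ωB97X-D/def2-SVP//B3LYP-D3(BJ)/def2-SVP moves the barrier, counted from the reactant at its lowest located minimum, by 0.8 kcal/mol: the two values count as about the same; both barriers are in electronic energy in the gas phase. For the second, set against B3LYP-D3(BJ)/def2-SVP, ωB97X-D/def2-TZVP//B3LYP-D3(BJ)/def2-SVP lowers the barrier, counted from the reactant at its lowest located minimum, by 1.3 kcal/mol; both barriers are in electronic energy in the gas phase.

Where does the step lead? The step has a reaction energy of -23.4 kcal/mol at ωB97M-V/def2-TZVP//B3LYP-D3(BJ)/def2-SVP in the gas phase, in electronic energy, between the minima at the two ends of the path. The step shows a reaction energy of -18.8 kcal/mol at B3LYP-D3(BJ)/def2-SVP in the gas phase, in electronic energy, between the minima at the two ends of the path.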